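Student: When acetaldehyde adds across the double bond of this enol, where on the path does the summit lie, and how high is it?

Let us begin with what the drawings show. The aldehyde `C[CH:2]=[O:4]` has a methyl group and a hydrogen on C2, and C2 is double-bonded to O4. The enol `C/[CH:8]=[CH:9]\O` has a methyl group on C8 and a hydroxyl group on C9, with a double bond between these two carbons. In the product `C[C@@H:2]1[O:4][C@@H:8](C)[CH:9]1O` all four labelled atoms belong to one ring of four members, an oxetane, which still carries both methyl groups and the hydroxyl group. To get there, C2-C9 forms and O4-C8 forms. C9-C8 drops to a single bond, and C2-O4 drops to a single bond as well. At the transition state the reacting atoms form a ring of four atoms.

What would one expect from the structures alone? The forecaster reasoned that closing two double bonds into so small a ring should be electronically costly. It reasoned that the hydroxyl group on C9 should make C8 the nucleophilic end of the enol, so that the pairing drawn here would join the electrophilic carbonyl carbon to the weaker nucleophile. The forecaster concluded that polar help would be missing and that the barrier should resemble that of an unactivated alkene with a carbonyl group. The forecaster thought the carbon-carbon bond would change before the carbon-oxygen bond, since the carbon ends were assumed to carry the greater frontier weight. The forecaster inferred that the transition state would be late. It expected no intermediate on the way, so the path should run in one stage.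

Now we walk the path. Two conventions before anything else: what follows is electronic energy at B3LYP-D3(BJ)/def2-SVP in the gas phase wherever nothing else is named, with each barrier counted from the complex of the two partners, and by bond order is meant the Wiberg bond order in the IAO basis.

Look at the two distances between the aldehyde and the enol: at 25% of the stretch of the path in which the bonds change the electronic energy at B3LYP-D3(BJ)/def2-SVP in the gas phase is 43.6 kcal/mol above the complex of the two partners, with C2-C9 at 2.06 Å (bond order 0.17), O4-C8 at 2.32 Å (0.07).

Next, look for the summit. In the calculation, the transition state comes at 49% of the stretch of the path in which the bonds change. Its height comes out as a barrier of 60.7 kcal/mol in electronic energy above the complex of the two partners at B3LYP-D3(BJ)/def2-SVP in the gas phase. A single-point energy on the same geometry yields a barrier of 60.3 kcal/mol in electronic energy above the complex of the two partners at ωB97M-V/def2-TZVP//B3LYP-D3(BJ)/def2-SVP in the gas phase. On the height, the blind forecast of 38.0 kcal/mol for the barrier in electronic energy above the complex of the two partners at B3LYP-D3(BJ)/def2-SVP in the gas phase lies 22.7 kcal/mol under the calculated value. As for the position of the summit, the blind forecast that the transition state would be late does not hold: judged by how far the bond changes have come, the transition state is central.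

Which of the two new bonds carries more of its change at the top? There, at the transition state, C2-C9 is further along than O4-C8. The blind forecast that C2-C9 would change before O4-C8 along the path has the numbers leaning in its favour: they put C2-C9 ahead, though not by enough on every measure for a firm call.

Now turn to the product end and look at the same two distances: at 98% of the stretch of the path in which the bonds change the electronic energy at B3LYP-D3(BJ)/def2-SVP in the gas phase is 21.6 kcal/mol above the complex of the two partners, with C2-C9 at 1.55 Å (bond order 0.96), O4-C8 at 1.79 Å (0.83).

That leaves the shape of the whole path. The blind forecast that the path would run in one stage holds: the path has a single stage.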